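Student: In `O[CH:8]=[O:9].C/[N:2]=[CH:1]/N>>C[N:2]1[CH:8](O)[O:9][CH:1]1N`, which bonds have to be made, and what becomes of the barrier of this step when it is worked out by two kinds of calculation?

Tutor: Two bonds have to be made, N2-C8 and C1-O9, and none has to break outright: C8-O9 drops to a single bond, and C1-N2 drops to a single bond. A carbon-nitrogen bond forms, a carbon-oxygen bond forms, a carbon-nitrogen double bond becomes a single bond and a carbon-oxygen double bond becomes a single bond: this step and the other members of its class, steps that start from two molecules, taken from a public data set and computed anew, share this pattern of bonds. For the class it counts which bonds change and which of them share an atom, nothing else in the molecules; no member has more than 9 non-hydrogen atoms.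

Let us look at what each molecule brings. Formic acid, `[O:9]=[CH:8]O`, supplies C8, which carries one hydrogen and a hydroxyl group besides its double bond to O9. The other molecule, `C/[N:2]=[CH:1]/N`, is a formamidine with a methyl group on one nitrogen: N2 carries that methyl group and is doubly bonded to C1, and C1 carries one hydrogen and an amino group. The acid offers the pair C8 and O9, the amidine offers the pair C1 and N2, and the pairs join crosswise, the carbon of each to the heteroatom of the other. What is new in the product, `C[N:2]1[CH:1](N)[O:9][CH:8]1O`, is a four-membered ring in which N2 and O9 each link C8 to C1. N2 now has three single bonds, O9 is a ring oxygen between two carbons, and C8 and C1 are saturated ring carbons, with C8 bearing the hydroxyl group and C1 the amino group.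

Counted from the separated molecules: electronic energies, gas phase, geometries from B3LYP-D3(BJ)/def2-SVP throughout. This step's barrier reads 43.3 kcal/mol at B3LYP/def2-SVP and 38.4 kcal/mol at B3LYP-D3(BJ)/def2-SVP, a move by -4.9 kcal/mol. In its class, 88 steps computed alike, the same change comes to -4.7 kcal/mol in the median and to between -5.9 kcal/mol and -3.9 kcal/mol in eight of ten: this step lies inside that span. Take the barrier at B3LYP/def2-SVP of a next step computed alike and add the median of its class; the barrier at B3LYP-D3(BJ)/def2-SVP should lie within 1.2 kcal/mol of that: the sum lay that near in eight of ten or more of the steps counted. This step's own barriers, 43.3 kcal/mol at B3LYP/def2-SVP and 38.4 kcal/mol at B3LYP-D3(BJ)/def2-SVP, differ by 4.9 kcal/mol; with the median added the sum reads 38.6 kcal/mol and misses by 0.2 kcal/mol: within the allowance. This step belongs to the 88 steps counted.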